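Student: How high is the barrier for losing dihydrogen from this acetal ring, and what does the transition state look like?

Let us start where a forecaster started who saw only the drawn structures and no number. The forecaster pictured the two hydrogens leaving as a pair through a cyclic arrangement across the ring oxygen. The forecaster reasoned that the ring left behind would carry separated charges. It reasoned that nothing in the molecule would steady the negative carbon. Such a product should lie high above the neutral acetal in the gas phase, the forecaster thought. The forecaster argued that the barrier should be at least as large as that energy cost, and that it should lie above it because the two hydrogens would have to be pressed close with poor overlap across the bent unit. The forecaster judged that the methyl group and the second ring oxygen would help the positive end, and that this would be the one helpful feature. From the costly outcome the forecaster inferred that the transition state should be late. It expected the new bond between the hydrogens to be only slightly stretched beyond free dihydrogen, and it expected the bond from the acetal carbon to its hydrogen to be clearly stretched.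

Now look at the structures yourself. The starting ring is `C[C@@H]1O[C@H:1](C)[O:8][CH2:9]1`. H1 sits on the acetal carbon C1, which also bears a methyl group and two ring oxygens. H9 sits on the methylene carbon C9. O8 joins C1 and C9. In the step, written `C[C@@H]1O[C@H:1](C)[O:8][CH2:9]1>>C[C@@H]1O[C:1](C)=[O+:8][CH-:9]1.[H][H]`, C1-H1 breaks, C9-H9 breaks and H9-H1 forms. The atoms H1, C1, O8, C9 and H9 make up a ring of five at the transition state. The ring product `C[C@@H]1O[C:1](C)=[O+:8][CH-:9]1` is drawn with a positive O8, doubly bonded to C1, and a negative C9.

How does the geometry start out? The calculation gives a C1-H1 distance of 1.12 Å at the reactant end of the path and a C9-H9 distance of 1.11 Å. At the saddle point it finds 0.88 Å for H9-H1 and 1.73 Å for C9-H9 and 2.03 Å for C1-H1 at the transition state. For the two bonds to carbon, C1-H1 at the transition state, 2.03 Å, is longer than C9-H9, 1.73 Å. The leaving molecule ends with an H9-H1 distance of 0.77 Å at the product end of the path. The calculation also finds that the path runs in one stage, and the saddle point has a single imaginary frequency of 574i cm-1.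

To ask how far each bond has changed, we need a convention: the bond orders are of Wiberg's kind, in the IAO basis and the charges are IAO charges, at B3LYP-D3(BJ)/def2-SVP. According to the calculation, C1-H1 stands at 83% of its change in bond order at the transition state, and at the transition state, C9-H9 and H9-H1 are about equally far along. The calculation further gives an O8-C1 bond order of 1.27 at the transition state. The charges tell where the electrons go. On the acetal carbon the calculation puts 0.29 e on C1 at the reactant end of the path and 0.40 e on C1 at the transition state. Its hydrogen carries 0.09 e on H1 at the reactant end of the path and -0.12 e on H1 at the transition state. The methylene carbon has -0.05 e on C9 at the reactant end of the path and -0.20 e on C9 at the transition state.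

Now the energies, and again a convention comes in front: what follows is electronic energy at ωB97M-V/def2-TZVP on geometries from B3LYP-D3(BJ)/def2-SVP in the gas phase wherever nothing else is named, with each barrier counted from the minimum at the reactant end of the path. The calculation gives a reaction energy of 81.8 kcal/mol in electronic energy between the minima at the two ends of the path at ωB97M-V/def2-TZVP//B3LYP-D3(BJ)/def2-SVP in the gas phase. For the climb itself it gives an 88.0 kcal/mol barrier in electronic energy above the minimum at the reactant end of the path at ωB97M-V/def2-TZVP//B3LYP-D3(BJ)/def2-SVP in the gas phase. You may ask how much this depends on the method; the same saddle point gives a barrier in electronic energy above the minimum at the reactant end of the path in the gas phase of 81.0 kcal/mol at B3LYP-D3(BJ)/def2-SVP, 89.6 kcal/mol at M06-2X/def2-TZVP and 88.0 kcal/mol at ωB97M-V/def2-TZVP.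

That leaves the forecaster's guesses, one at a time. On the height of the climb, the blind forecast of 98.0 kcal/mol for the barrier in electronic energy above the minimum at the reactant end of the path at ωB97M-V/def2-TZVP//B3LYP-D3(BJ)/def2-SVP in the gas phase came out 10.0 kcal/mol too high. On the character of the saddle point, the blind forecast that the transition state would be late holds: the saddle point is late. On the new bond between the hydrogens, the blind forecast of 0.92 Å for H9-H1 at the transition state came out 0.04 Å too long, which counts as a hit. On the bond at the acetal carbon, the forecast of 1.52 Å for C1-H1 came out 0.51 Å too short.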